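How large is the change in the barrier of this step between two kinds of calculation on one set of geometries, where does the step stand within its class, and what allowance carries over to a next step of that class? In the reactant `C/[C:6](O)=[C:3](/C)[C:7](C)(C)[OH:2]`, C6 bears a methyl group and a hydroxyl group and is double-bonded to C3, C3 bears a methyl group and is joined to C7, and C7 bears two methyl groups and the hydroxyl oxygen O2. The step as drawn is `C/[C:6](O)=[C:3](/C)[C:7](C)(C)[OH:2]>>C[C:6](O)([OH:2])[C:3](C)=[C:7](C)C`. The steps classed with this one are steps that start from one molecule, taken from two public data sets and computed anew; they share one pattern of bonds with it: a carbon-oxygen bond forms, a carbon-oxygen bond breaks, a carbon-carbon single bond becomes a double bond and a carbon-carbon double bond becomes a single bond. In the steps of one class the same bonds change and the same ones share an atom; the members have at most 10 non-hydrogen atoms. The reactant is an enol with a tertiary alcohol centre at C7, and its two hydroxyl groups stand at the two ends of the chain C6, C3, C7. O2 passes from C7 to C6. C6-O2 forms and C7-O2 breaks in the same step, while C6-C3 drops to a single bond and C7-C3 rises to a double bond. At the saddle point the reacting atoms C6, C3, C7 and O2 form a ring of four atoms. The product `C[C:7](C)=[C:3](C)[C:6](C)(O)[OH:2]` is a geminal diol: C6 now bears O2 beside its original hydroxyl group, and C7, stripped of oxygen, is an alkene carbon. Both barriers are electronic energies in the gas phase, counted from the minimum at the reactant end of the path, on geometries from B3LYP-D3(BJ)/def2-SVP. The barrier of this step: 60.4 kcal/mol at B3LYP-D3(BJ)/def2-SVP; 60.3 kcal/mol at ωB97M-V/def2-TZVP; the move, -0.1 kcal/mol. In its class, 302 steps computed alike, the same change comes to +0.7 kcal/mol in the median and to between -1.5 kcal/mol and +4.4 kcal/mol in eight of ten: this step lies inside that span. The class's median move, +0.7 kcal/mol, is smaller than the allowance, so it is the allowance that counts; what carries over to a next step computed alike is the barrier at B3LYP-D3(BJ)/def2-SVP plus the class's median, with an allowance of 3.7 kcal/mol, as an estimate of the barrier at ωB97M-V/def2-TZVP: the sum lay that near in eight of ten or more of the steps counted. Taken as it is, this step's barrier at B3LYP-D3(BJ)/def2-SVP misses the one at ωB97M-V/def2-TZVP by 0.1 kcal/mol; adding the median gives 61.1 kcal/mol and leaves 0.8 kcal/mol: within the allowance; on this step the median added makes the miss larger, not smaller. The 302 steps counted include this step.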